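Which groups sit on or next to the reacting atoms? The enamine `C/[CH:2]=[C:9](\N)[CH3:8]` has a carbon-carbon double bond between C2 and C9. C2 bears a methyl group and one hydrogen. C9 bears an amino group and the methyl carbon C8, and H8 is one of the three hydrogens on C8. The hydrazone of formaldehyde `N[N:7]=[CH2:5]` has a double bond between the methylene carbon C5 and N7, and N7 bears an amino group.

What is the step as drawn? It is `C/[CH:2]=[C:9](\N)[CH3:8].N[N:7]=[CH2:5]>>C[CH:2]([CH2:5][NH:7]N)[C:9](N)=[CH2:8]`. Steps of two public data sets, computed anew, with the same pattern of forming, breaking and order-changing bonds between the same elements make up its class.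

Which bonds are made and lost? Two bonds form: C2-C5, which joins the two molecules, and H8-N7. One bond breaks: C8-H8. H8 thus passes from C8 to N7. Three further bonds change their order: C9-C2 drops to a single bond, C5-N7 drops to a single bond, and C8-C9 rises to a double bond. The amino groups on C9 and N7 and the methyl group on C2 stay in place as drawn, and none of their bonds changes.

What is new in the product `[CH2:8]=[C:9](N)[CH:2](C)[CH2:5][NH:7]N`? C8 is now a methylene end, double-bonded to C9. C2 is a saturated carbon with four single bonds, to its methyl group, its hydrogen, C5 and C9. N7 now bears the former H8 beside its amino group and C5.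

What do the reacting atoms form at the saddle point? C2, C5, N7, H8, C8 and C9 make up a ring of six atoms there.

On geometries from B3LYP-D3(BJ)/def2-SVP throughout: electronic energies in the gas phase, with barriers from the separated molecules. From M06-2X/def2-TZVP to ωB97M-V/def2-TZVP this step's barrier goes from 29.7 kcal/mol to 30.3 kcal/mol: by +0.6 kcal/mol. For that change the class's median is +1.4 kcal/mol over 52 steps computed alike; eight of ten lie between +0.3 kcal/mol and +2.1 kcal/mol; this step lies inside that span. A next step of this class computed alike: its barrier at M06-2X/def2-TZVP plus the class's median, give or take 1.1 kcal/mol, is what to expect at ωB97M-V/def2-TZVP: it held in eight of ten or more of these steps. For this step the sum is 31.1 kcal/mol and the barrier at ωB97M-V/def2-TZVP 30.3 kcal/mol: 0.8 kcal/mol apart, within the allowance; with nothing added the two barriers lie 0.6 kcal/mol apart; this step is one of the 52 steps counted.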